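In the reactant of `CCc1c[c:2]([O:4][CH2:10][CH:6]=[CH2:5])[cH:3][cH:1][cH:7]1>>CCC1=C[C:2](=[O:4])[C@@H:3]([CH2:5][CH:6]=[CH2:10])[CH:1]=[CH:7]1`, a benzene ring bears two groups. C2 carries the ether oxygen O4, and O4 carries an allyl group whose chain runs from the methylene carbon C10 through C6 to the terminal carbon C5. An ethyl group stands on an unlabelled ring carbon that is meta to C2 and para to C3. C3 lies next to C2 and bears a hydrogen, as does its other neighbour C1, and C7 joins C1 to the ethyl-bearing carbon.

The drawn product fixes which bonds change. There C5 is bonded to C3, so the allyl group hangs from the ring by its former terminal carbon, and O4 stands on C2 as a ketone oxygen. C3-C5 forms and O4-C10 breaks. Within the allyl part, C10-C6 rises to a double bond and C6-C5 drops to a single bond. At the oxygen, C2-O4 rises to a double bond and C3-C2 drops to a single bond. C3 holds its hydrogen as well as the allyl group, so in the product it is a tetrahedral ring carbon and a stereocentre. The six-membered ring of the product is thus a cyclohexadienone: C3-C1 drops to a single bond, C1-C7 rises to a double bond, and the ethyl-bearing carbon shares a double bond with its unlabelled neighbour.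

At the saddle point, the six atoms C3, C2, O4, C10, C6 and C5 form a ring with the shape of a boat, and C1-C7 lies outside it.

Energies are electronic, at B3LYP-D3(BJ)/def2-SVP; the barrier is counted from the minimum at the reactant end of the path; each number in a solvent rests on single points at the gas-phase geometries and is set against the gas phase; 0.5 kcal/mol or less counts as about the same. For this step the calculation finds a barrier of 37.3 kcal/mol in the gas phase. With the conductor-like model, acetonitrile lowers the barrier by 2.1 kcal/mol; toluene lowers it by 1.1 kcal/mol. With SMD, acetonitrile lowers the barrier by 1.4 kcal/mol; toluene lowers it by 0.7 kcal/mol. The two continuum models part most for acetonitrile: SMD gives a barrier 0.7 kcal/mol higher than the conductor-like model. By charge is meant the IAO charge. The labelled atoms are the ring carbons C1, C2, C3 and C7, the oxygen O4 and the allyl carbons C5, C6 and C10; at them C3-C5 forms, O4-C10 breaks, C2-O4, C10-C6 and C1-C7 rise to double bonds, and C3-C2, C6-C5 and C3-C1 drop to single bonds. At the transition state the labelled atoms bear 0.23 e more charge, signs aside, than at the reactant end of the path. Of every 100 steps computed alike whose labelled atoms bear over 0.10 e more charge, signs aside, at the transition state, acetonitrile in the conductor-like model lowers the barrier in 71, leaves it about the same in 20 and raises it in 9: this step is one of the 71 with the lower barrier; in SMD acetonitrile lowers this step's barrier.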